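`C[c:3]1[n:6][n:11][cH:4][n:2][n:9]1.C[C:7]#[C:8]Br>>C[C@@:3]12[N:6]=[N:11][C@@H:4]([N:2]=[N:9]1)[C:8](Br)=[C:7]2C`

`C[c:3]1[n:6][n:11][cH:4][n:2][n:9]1.CC[C:8]#[C:7]C>>CC[C:8]1=[C:7](C)[C@@:3]2(C)[N:6]=[N:11][C@@H:4]1[N:2]=[N:9]2`

Read from left to right, both reactions drawn here are of one class: each is a Diels-Alder reaction of an azine with an alkyne.

One change separates the two structures: the group on C8 of the alkyne is bromine in the bromo member and ethyl in the ethyl member. That group sits directly on a reacting atom: C8 gains a bond. Everything else is shared. The azine is a six-membered ring running C3, N6, N11, C4, N2, N9 and back to C3, with a methyl group on C3 and a hydrogen on C4. The alkyne has a methyl group on C7, at the other end of its triple bond.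

In both members the alkyne adds across the ring. Two bonds form, C3-C7 and C4-C8, and no bond breaks. C7-C8 drops to a double bond. C3-N6, C3-N9, N2-C4 and N11-C4 each drop to a single bond, while N6-N11 and N9-N2 each rise to a double bond.

Each product is a bridged bicycle with C3 and C4 as bridgeheads, linked by three two-atom bridges: N6-N11, N9-N2 and C7-C8. C3 keeps its methyl group, C4 its hydrogen. The bromo member's product has bromine on C8, the ethyl member's has ethyl there, and C7 carries its methyl group in both.

A gap is called only where it is larger than 1.0 kcal/mol; a barrier means, for both members, the height above the separated molecules; the kind of energy and the level stay the same throughout: electronic energy, at B3LYP-D3(BJ)/def2-SVP; each structure is the one optimised in the gas phase, with the solvent model added by a single-point calculation.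

In the gas phase one finds a barrier of 16.4 kcal/mol for the bromo member and of 14.7 kcal/mol for the ethyl member: the two lie 1.7 kcal/mol apart, and the ethyl member has the lower barrier.

In a conductor-like polarizable continuum model of acetonitrile, the bromo member has a barrier of 16.6 kcal/mol and the ethyl member one of 14.3 kcal/mol; between the two lies a gap of 2.3 kcal/mol, the ethyl member being the lower.

The barriers move by +0.2 kcal/mol for the bromo member and by -0.4 kcal/mol for the ethyl member between the gas phase and the conductor-like model of acetonitrile; the gap, the ethyl member's barrier less the bromo member's, goes from -1.7 kcal/mol to -2.3 kcal/mol: a move of 0.6 kcal/mol.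

For the 150 pairs counted in this class, which 119 reactions make up, a single barrier moves by a median of 0.3 kcal/mol, the gap of a pair by a median of 0.4 kcal/mol, signs left aside; eight of ten gaps stay within 0.9 kcal/mol; 74 of the pairs have a gap that is called in the gas phase: in the conductor-like model of acetonitrile the order is kept in 52 of these, turned round in 1 and too close to call in 21; this pair is one of those counted.

Should a further pair of this class come up, the gap in the conductor-like model of acetonitrile is usually found within 0.9 kcal/mol of the gap in the gas phase; a barrier's own median move, 0.3 kcal/mol, does not exceed a gap's 0.4 kcal/mol; what is counted is what the change of medium does to a pair's gap, not the error of the continuum model.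

For this pair the gap's move is 0.6 kcal/mol: within the 0.9 kcal/mol that covers eight cases of ten; the order of the two holds, with the ethyl member the lower in the gas phase as in the conductor-like model of acetonitrile.

How often such an estimate holds was counted on some computed cases of the class; for further cases it may hold less often.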